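`[CH:7]#[N+:8][O-:1].FC(F)(F)/[N:5]=[CH:6]/c1ccccc1`

What happens to the barrier and to the transition state of this ring closure when the hydrogen on C7 of the nitrile oxide is replaced by a methyl group?

The hydrogen member is drawn as `[CH:7]#[N+:8][O-:1].FC(F)(F)/[N:5]=[CH:6]/c1ccccc1>>FC(F)(F)[N:5]1[CH:7]=[N:8][O:1][C@H:6]1c1ccccc1`. In the three-atom chain C7, N8, O1, the carbon end carries the hydrogen and the oxygen end carries the formal negative charge. In the partner `FC(F)(F)/[N:5]=[CH:6]/c1ccccc1`, N5 bears the trifluoromethyl group, and C6 bears the phenyl ring and one hydrogen. The methyl member starts from `C[C:7]#[N+:8][O-:1]` and the same partner. The varied group sits directly on C7, an atom that gains a bond. C7-N5 forms, O1-C6 forms, N5-C6 drops to a single bond, C7-N8 drops from a triple to a double bond, and a ring of five atoms closes. O1 lies two bonds away from C7.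

This leaves several questions open. How high is the barrier in each member? What happens at the new bond on C7, and what happens at the new bond on O1, two bonds from the varied group? Where does each step end?

Throughout, energies are given in electronic energy at ωB97M-V/def2-TZVP//B3LYP-D3(BJ)/def2-SVP in the gas phase, unless something else is named, and a barrier is counted from the separated molecules. In the calculation, going from the hydrogen member to the methyl member lowers the barrier in electronic energy above the separated molecules at ωB97M-V/def2-TZVP//B3LYP-D3(BJ)/def2-SVP in the gas phase by 3.4 kcal/mol, from 13.4 kcal/mol to 10.0 kcal/mol. The geometry optimisation supplies its own pair of barriers, and the barrier in electronic energy above the separated molecules at B3LYP-D3(BJ)/def2-SVP in the gas phase for the hydrogen member, 9.5 kcal/mol, is higher than that for the methyl member, 6.6 kcal/mol.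

Now the transition states, where the bond orders are of Wiberg's kind, in the IAO basis, at B3LYP-D3(BJ)/def2-SVP. The varied group stands on C7. The bond to look at next is C7-N5. The optimised hydrogen structure has C7-N5 at 2.01 Å and O1-C6 at 2.34 Å at the transition state of the hydrogen member, and the methyl structure has C7-N5 at 2.04 Å and O1-C6 at 2.21 Å at the transition state of the methyl member. Across the pair, the two members are about the same in the C7-N5 distance and the share of its change in bond order that C7-N5 has made, all at the transition state.

Then comes the new bond on O1. How long is it at the saddle point? The computed geometries give the answer: O1-C6 at the transition state of the hydrogen member, 2.34 Å, is longer than that bond at the transition state of the methyl member, 2.21 Å. And how far has this bond come? Here O1-C6 has covered 22% of the way to its product bond order at the transition state of the hydrogen member, and O1-C6 has covered 27% of the way to its product bond order at the transition state of the methyl member. Within the methyl member, C7-N5 and O1-C6 are about equally far along at the transition state of the methyl member. As for the place of the saddle point on the path, the transition state is early in both members.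

The ring is closed at the end of the step, and the two products can be set side by side: the reaction energy in electronic energy between the separate, relaxed molecules of the two sides at ωB97M-V/def2-TZVP//B3LYP-D3(BJ)/def2-SVP in the gas phase for the hydrogen member, -39.0 kcal/mol, is higher than that for the methyl member, -40.1 kcal/mol.

Does the barrier go with the O1-C6 distance at the transition state in this pair?

In this pair the lower barrier in electronic energy above the separated molecules at ωB97M-V/def2-TZVP//B3LYP-D3(BJ)/def2-SVP in the gas phase goes with the shorter O1-C6 distance at the transition state.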